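Let us start with the bonds that `C[N-:5][N+:6]#[C:4]C#N.N#CC[N:7]=[CH2:1]>>C[N:5]1[N:6]=[C:4](C#N)[N:7](CC#N)[CH2:1]1` asks of us. C4-N7 and N5-C1 have to form, and nothing breaks outright, while N7-C1 drops to a single bond and C4-N6 drops to a double bond. N5-N6 is drawn single on both sides, and we keep an eye on it all the same.

As drawn, from left to right, this step is a 1,3-dipolar cycloaddition of a nitrile imine to an imine.

Partner A is `C[N-:5][N+:6]#[C:4]C#N`, which bears C4, N5 and N6, and partner B is `[CH2:1]=[N:7]CC#N`, which bears C1 and N7.

Now the neighbours of the reacting atoms. C4 carries a cyano group, N5 carries a methyl group, and N6 stands between them. On the other molecule, N7 carries a cyanomethyl group and C1 is a bare methylene end. The product holds a ring of five atoms.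

So we have several open questions on the board. How long are the two new bonds at the saddle point? How far has each bond come there? What does it cost to bend each molecule into shape, and does charge pass from one to the other?

Take the lengths to begin with. The optimised saddle point has lengths of 2.17 Å for C4-N7 and 2.40 Å for N5-C1 at the transition state. In the product we reach a C4-N7 distance of 1.41 Å at the product end of the path and an N5-C1 distance of 1.46 Å.

Next, how far has each bond come? Here bond orders are Wiberg bond orders in the IAO basis and charges are IAO charges, at B3LYP-D3(BJ)/def2-SVP. The new bonds stand at a C4-N7 bond order of 0.25 at the transition state and an N5-C1 bond order of 0.20. On average the two forming bonds stand at 22% of their change in bond order, with a synchronicity of 0.91 at the transition state. Among the bonds already present, the saddle point has a C4-N6 bond order of 1.91 at the transition state, an N7-C1 bond order of 1.75 and an N5-N6 bond order of 1.54. The saddle point is early, and the path runs in one stage.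

How high is the climb to that point? Energies come in here: unless the sentence names something else, read every energy as free energy (low modes after Grimme, 1 M) at ωB97M-V/def2-TZVP on geometries from B3LYP-D3(BJ)/def2-SVP in the gas phase and every barrier as measured from the separated molecules. The calculation gives a 16.0 kcal/mol barrier at ωB97M-V/def2-TZVP//B3LYP-D3(BJ)/def2-SVP in the gas phase, in free energy (low modes after Grimme, 1 M), above the separated molecules.

What does the bending cost each molecule on the way up? In the calculation, the electronic distortion energy of partner A at B3LYP-D3(BJ)/def2-SVP in the gas phase, 11.3 kcal/mol, is larger than that of partner B, 3.5 kcal/mol. Facing that cost stands an electronic interaction energy of -15.5 kcal/mol between the two distorted partners at the transition state at B3LYP-D3(BJ)/def2-SVP in the gas phase.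

Which pair of frontier orbitals stands closer in energy? Here the gap from the HOMO of partner A to the LUMO of partner B at B3LYP-D3(BJ)/def2-SVP, 6.0 eV, is larger than the gap from the HOMO of partner B to the LUMO of partner A at B3LYP-D3(BJ)/def2-SVP, 5.5 eV. And has charge moved between the two at the saddle point? We find a net charge of 0.00 e on partner A at the transition state and a net charge of 0.00 e on partner B at the transition state.

Where, then, does the step end? The computed path arrives at a reaction energy of -47.5 kcal/mol at ωB97M-V/def2-TZVP//B3LYP-D3(BJ)/def2-SVP in the gas phase, in free energy (low modes after Grimme, 1 M), between the separate, relaxed molecules of the two sides.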